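`C[C:5](C)=[CH:3]C1CC1.C[C:8](=[O:2])[O:1][OH:6]>>C[C:5]1(C)[C@@H:3](C2CC2)[O:6]1.C[C:8]([OH:2])=[O:1]`

`C[C:5](C)=[CH:3]Br.C[C:8](=[O:2])[O:1][OH:6]>>C[C:5]1(C)[C@@H:3](Br)[O:6]1.C[C:8]([OH:2])=[O:1]`

The pair shown is made of two reactions of a single class: from left to right as drawn, an epoxidation of an alkene by a peracid (the Prilezhaev reaction) each time.

The cyclopropyl member and the bromo member have the same peracid on the left-hand side, with O6 bonded to O1 and to H6, and the same acetic acid on the right-hand side, with the former H6 bonded to O2. The other molecule on the left-hand side is in each member an alkene with a C5-C3 double bond; C5 carries two methyl groups, and C3 carries one hydrogen and the group that varies. The other molecule on the right-hand side is in each member an epoxide. Its ring has three members, two carbons and one oxygen. The right-hand side has three bonds that the left-hand side lacks: C5-O6, C3-O6 and H6-O2. O6-H6 and O6-O1 break. C5-C3 drops to a single bond, C8-O2 drops to a single bond, and O1-C8 rises to a double bond. The changed group is a cyclopropyl ring in the cyclopropyl member and a bromine atom in the bromo member. It is bonded directly to C3, an atom whose bonds change: on the left-hand side C3 is a carbon of the double bond, and on the right-hand side a carbon of the epoxide ring.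

For both members the reaction energy is taken between the separate, relaxed molecules of the two sides, right-hand side less left-hand side; structures are not part of the comparison: reactants and products are those optimised at B3LYP-D3(BJ)/def2-SVP for both levels; which member has the lower, that is the more negative, reaction energy is said only for differences above 1.0 kcal/mol; the reaction energies compared are electronic ones, for the gas phase. At M06-2X/def2-TZVP, -56.1 kcal/mol is computed as the reaction energy of the cyclopropyl member, -54.6 kcal/mol as that of the bromo member, so that the cyclopropyl member lies 1.5 kcal/mol lower. The cyclopropyl member has a reaction energy of -53.5 kcal/mol at ωB97M-V/def2-TZVP, the bromo member one of -52.2 kcal/mol; the cyclopropyl member's reaction energy is the lower of the two, by 1.3 kcal/mol. The difference, the bromo member's reaction energy less the cyclopropyl member's, is itself a reaction energy: that of a formal exchange, the bromo member's reaction run forwards and the cyclopropyl member's run backwards. The step from M06-2X/def2-TZVP to ωB97M-V/def2-TZVP changes the reaction energy of the cyclopropyl member by +2.6 kcal/mol and that of the bromo member by +2.4 kcal/mol; the difference was +1.5 kcal/mol and becomes +1.3 kcal/mol: a change of 0.2 kcal/mol. For 570 pairs from 412 reactions of the class, signs aside, the median is 3.1 kcal/mol for a reaction energy's shift and 0.1 kcal/mol for a difference's change, and 0.4 kcal/mol bounds the change in eight pairs out of ten; a lower member is named at M06-2X/def2-TZVP in 315 pairs; at ωB97M-V/def2-TZVP that member stays lower in 292, gives way in none, and the call is too close in 23; that count includes this pair. Given a further pair from this class, take the difference at ωB97M-V/def2-TZVP to be its value at M06-2X/def2-TZVP: within 0.4 kcal/mol of that value eight times out of ten; in 292 of the 315 ranked pairs the lower member stays the same; single reaction energies are shifted at least twice as much, 3.1 kcal/mol against 0.1 kcal/mol in the median; what is measured is the change of level, not the error of either level. For this pair the rule is off by 0.2 kcal/mol, a miss within the 0.4 kcal/mol that covers eight pairs in ten; at M06-2X/def2-TZVP as at ωB97M-V/def2-TZVP, the lower reaction energy belongs to the cyclopropyl member.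

How often such an estimate holds was counted on some computed cases of the class; for further cases it may hold less often.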